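`CC(=O)[C:9]#[N+:8][N-:6]C.C[C:5](CC(F)(F)F)=[O:3]`

Five atoms make up the ring in which the bonds change: C9, N8, N6, C5 and O3. The step as drawn is `CC(=O)[C:9]#[N+:8][N-:6]C.C[C:5](CC(F)(F)F)=[O:3]>>CC(=O)[C:9]1=[N:8][N:6](C)[C@@:5](C)(CC(F)(F)F)[O:3]1`. The step drawn here, read from left to right, is a 1,3-dipolar cycloaddition of a nitrile imine to a carbonyl group. Partner A is `C[N-:6][N+:8]#[C:9]C(C)=O`, which bears N6, N8 and C9, and partner B is `C[C:5](=[O:3])CC(F)(F)F`, which bears O3 and C5.

Read partner A along its chain. C9 carries an acetyl group and is drawn with a triple bond to N8, which has the formal plus charge; N6 has the formal minus charge and a methyl group. In partner B, C5 is the carbonyl carbon, doubly bonded to O3, with a methyl group on one side and, on the other, a methylene that carries the trifluoromethyl group. Two bonds have to form: C9-O3 at one end of partner A and N6-C5 at the other. O3-C5 drops to a single bond, and C9-N8 ends up drawn as a double bond. Both formal charges are gone in the product.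

The new ring has to close at both ends. Do the two new bonds grow in one sweep, or does one close before the other starts? How far along is each at the top of the climb? And which partner hands electrons to the other?

The saddle point in the calculation has C9-O3 at 2.11 Å and N6-C5 at 2.13 Å at the transition state. Those two bonds finish up with C9-O3 at 1.38 Å at the product end of the path and N6-C5 at 1.48 Å. The bond orders are of Wiberg's kind, in the IAO basis and the charges are IAO charges, at B3LYP-D3(BJ)/def2-SVP. On the new bonds, C9-O3 has made 22% of its change in bond order at the transition state, and N6-C5 has made 31% of its change in bond order. The two forming bonds have made 27% of their change in bond order on average, with a synchronicity of 0.83 at the transition state. The old bonds in the ring carry a bond order of 2.04 for C9-N8 at the transition state, a bond order of 1.57 for O3-C5 and a bond order of 1.43 for N6-N8. This is an early transition state. On timing, the path runs in one stage, and along the path N6-C5 and C9-O3 change together.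

Now the electrons. At the saddle point, partner A has given up 0.15 e of charge at the transition state, and partner B has taken up 0.15 e of charge at the transition state. The frontier orbitals of the separate partners offer two gaps to set side by side. The gap from the HOMO of partner B to the LUMO of partner A at B3LYP-D3(BJ)/def2-SVP, 5.9 eV, is larger than the gap from the HOMO of partner A to the LUMO of partner B at B3LYP-D3(BJ)/def2-SVP, 5.5 eV.

How high is the climb, then? Here the level is PBE0-D3(BJ)/def2-TZVP//B3LYP-D3(BJ)/def2-SVP in the gas phase, energies are told in electronic energy and a barrier is measured from the separated molecules, save where something else is named. In the calculation, the barrier in electronic energy above the separated molecules in the gas phase, always with the saddle point and the minima on both sides as optimised at B3LYP-D3(BJ)/def2-SVP, comes to 9.0 kcal/mol at B3LYP/6-31G(d), 2.6 kcal/mol at ωB97X-D/def2-SVP and 5.5 kcal/mol at PBE0-D3(BJ)/def2-TZVP. And where does the step end? The computed step closes with a -50.9 kcal/mol reaction energy between the separate, relaxed molecules of the two sides, in electronic energy at PBE0-D3(BJ)/def2-TZVP//B3LYP-D3(BJ)/def2-SVP in the gas phase.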